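In `COc1ccc([C:9](=[O:6])[CH2:3][B:5](C)C)cc1>>COc1ccc([C:9]([O:6][B:5](C)C)=[CH2:3])cc1`, the bond to be made is B5-O6 and the bond to be broken is B5-C3. The step drawn here, read from left to right, is a 1,3-shift of boron from carbon to oxygen in an alpha-boryl ketone. The reactant is a ketone: C9 carries O6 through a double bond, with the aryl ring on one side and the methylene carbon C3 on the other. O6 has C9 as its one neighbour. C3 bears two hydrogens and, besides C9, the boron atom B5. B5 bears two methyl groups, and C3 is its third neighbour, so the boron is three-coordinate as drawn. The aryl ring is a benzene ring with a methoxy group para to C9. Reactant and product are isomers: there is one neutral molecule on each side, with a second reagent nowhere in the drawn equation and a formal charge on neither structure. Every change falls on four atoms. O6, C9 and C3 form a connected chain, and B5 sits at the C3 end of that chain in the reactant and at the O6 end in the product. C9, in the middle, has a bond to boron on neither side. The benzene ring with its methoxy group, the two methyl groups on B5 and the two hydrogens on C3 all stay where they are. In the product, B5-O6 is the new bond, C3-C9 rises to a double bond and C9-O6 drops to a single bond. C3 is now a methylene end, and O6 links C9 to the dimethylboryl group.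

Both barriers are electronic energies in the gas phase, counted from the reactant at its lowest located minimum, on geometries from B3LYP-D3(BJ)/def2-SVP. This step's barrier reads 8.3 kcal/mol at B3LYP-D3(BJ)/def2-SVP and 7.5 kcal/mol at ωB97M-V/def2-TZVP, a move by -0.8 kcal/mol. In its class, 50 steps computed alike, the same change comes to -1.9 kcal/mol in the median and to between -2.9 kcal/mol and -0.8 kcal/mol in eight of ten: this step lies at the upper edge of that span. For a next step of this class computed alike: add the class's median to the barrier at B3LYP-D3(BJ)/def2-SVP and allow for 1.1 kcal/mol: in eight of ten or more of these steps the sum lay that near the barrier at ωB97M-V/def2-TZVP. This step's own sum, 6.4 kcal/mol, misses its barrier at ωB97M-V/def2-TZVP by 1.1 kcal/mol: within the allowance; with nothing added the two barriers lie 0.8 kcal/mol apart; this step is itself among the 50 steps counted.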